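I start with what is drawn. The reactant is `C=NC=C(O)O`, with labels `O[C:8](O)=[CH:4][N:7]=[CH2:1]`. It is an open chain of four reacting atoms. C8 sits at one end and carries two hydroxyl groups. C8 is doubly bonded to C4, which bears one hydrogen. C4 is singly bonded to N7. N7 is doubly bonded to C1, a methylene end. The product is `O[C:8]1(O)[CH:4]=[N:7][CH2:1]1`, a ring of four atoms as drawn. I commit to the bookkeeping now. C8-C1 forms. C8-C4 drops to a single bond. C4-N7 rises to a double bond. C1-N7 drops to a single bond. The two hydroxyl groups stay on C8 throughout. At the saddle point the reacting atoms form a ring of four atoms.

What would one expect from this alone? The forecaster reasoned that this is a four-electron closure of a conjugated chain. It reasoned that the two ends would have to twist, and that conjugation would be given up ahead of any return from the new bond. The forecaster thought that the hydroxyl groups should make C8 the nucleophilic end and C1 the electrophilic one, which should offset some of the cost, but that polarity is mistaken: as π donors, these groups push electron density toward C4 and C1 and leave C8 electron-poor. The forecaster expected the small ring to lie above the open chain in energy. The forecaster inferred that the transition state should then be late. The forecaster judged that the costs would stack into a high climb. The forecaster argued that only one bond forms and no intermediate seemed plausible, so the path should run in one stage.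

Now I walk the path. I need conventions before I quote anything. For the energies, barriers are counted from the minimum at the reactant end of the path; unless something else is named they are given in electronic energy, in the gas phase, at B3LYP-D3(BJ)/def2-SVP. For the bonding, bond orders are Wiberg bond orders in the IAO basis and charges are IAO charges.

I watch the two chain ends, C8 and C1, at the start of the stretch. There, 3% into the stretch of the path in which the bonds change, the electronic energy at B3LYP-D3(BJ)/def2-SVP in the gas phase stands at 28.5 kcal/mol above the minimum at the reactant end of the path; C8-C1 is 2.45 Å long (bond order 0.14).

Where is the top? In the calculation, the transition state comes at 40% of the stretch of the path in which the bonds change. I also ask how far the new bond has come around there: C8-C1 reaches half of its change at 42% of that stretch. The height of the saddle point comes out as a barrier of 43.3 kcal/mol in electronic energy above the minimum at the reactant end of the path at B3LYP-D3(BJ)/def2-SVP in the gas phase. Beside it I set the second level on the same geometry, which gives a barrier of 40.8 kcal/mol in electronic energy above the minimum at the reactant end of the path at ωB97M-V/def2-TZVP//B3LYP-D3(BJ)/def2-SVP in the gas phase. On the height: the blind forecast of 40.0 kcal/mol for the barrier in electronic energy above the minimum at the reactant end of the path at B3LYP-D3(BJ)/def2-SVP in the gas phase was 3.3 kcal/mol too low.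

As for the place of the saddle point along the bond changes, the blind forecast that the transition state would be late does not hold: judged by how far the bond changes have come, the transition state is central.

I move on to the product side and look at the same pair of atoms again. Here, 75% into the stretch of the path in which the bonds change, the electronic energy at B3LYP-D3(BJ)/def2-SVP in the gas phase stands at 31.4 kcal/mol above the minimum at the reactant end of the path; C8-C1 is 1.88 Å long (bond order 0.79).

One question is left, the form of the path as a whole. The blind forecast that the path would run in one stage holds: the path has a single stage.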